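On seeing the two structures, the forecaster thought of a cycloaddition in which two new bonds would close a ring in one event. The drawn structures allow that reading. One molecule carries a carbon, a nitrogen and an oxygen in a row, with a formal positive charge on nitrogen and a formal negative charge on oxygen, and an acetyl group on the carbon end. The other is an alkene with an aldehyde group on one carbon and a furyl ring on the other. Partner A is `CC(=O)[C:1]#[N+:8][O-:9]`, which bears C1, N8 and O9, and partner B is `O=C/[CH:2]=[CH:6]/c1ccco1`, which bears C2 and C6. In the product C1-C2 forms and O9-C6 forms, and the ring as drawn holds five atoms: C1, N8, O9, C6 and C2.

The forecaster reasoned that the acetyl group would pull electron density out of the three-atom unit. It reasoned that the aldehyde would do the same to the alkene, so that the leading frontier interaction would be weakened and the barrier pushed up somewhat. The forecaster argued that the extended conjugation of the furyl-bearing alkene should keep the barrier within the usual range for additions of this kind. A cost in entropy for bringing two molecules into one ring was expected to come on top of the electronic part. For the geometry, the forecaster pictured both new bonds as still long at the saddle point, and it reasoned that the carbon-carbon contact would be the tighter of the two while the oxygen-carbon contact would remain the more open one. The forecaster judged that the carbon-carbon bond would be the stronger one to make and that C1 would be the more reactive end. The forecaster concluded that the transition state should come early, since it expected the reaction to release much free energy and both distances to need considerable further closing.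

The calculation can now be followed item by item, beginning with geometry. The reacting atoms form a ring of five atoms at the saddle point, which is characterised by a single imaginary frequency of 372i cm-1. The optimised structure has C1-C2 measuring 2.13 Å at the transition state, against C1-C2 measuring 1.53 Å at the product end of the path. On this carbon-carbon distance, the blind forecast of 2.18 Å for C1-C2 at the transition state is 0.05 Å longer than the calculated value and counts as a hit. The second contact is O9-C6 measuring 2.36 Å, and the same pair of atoms ends as O9-C6 measuring 1.48 Å at the product end of the path. The blind forecast of 2.45 Å for O9-C6 at the transition state is 0.09 Å longer than the calculated value and counts as a hit.

A word on definitions is needed here: by bond order is meant the Wiberg bond order in the IAO basis, by charge the IAO charge, at B3LYP-D3(BJ)/def2-SVP. With that settled, the bond order of C1-C2 at the transition state, 0.34, is larger than that of O9-C6, 0.20. The bonds already present in the two molecules respond as well; the saddle point shows C1-N8 with a bond order of 2.01 at the transition state, C2-C6 with a bond order of 1.43 and N8-O9 with a bond order of 1.45. As to the motion across the saddle, of the stretching of the two forming bonds in the imaginary mode, C1-C2 makes up 71%. Over the course of the reaction, along the path O9-C6 lags behind C1-C2, and the path has a single stage.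

The orbital energies of the separate molecules give the electronic setting: the gap from the HOMO of partner B to the LUMO of partner A at B3LYP-D3(BJ)/def2-SVP, 4.2 eV, is smaller than the gap from the HOMO of partner A to the LUMO of partner B at B3LYP-D3(BJ)/def2-SVP, 5.4 eV. The flow of charge between the two is given as follows: partner A has taken up 0.05 e of charge at the transition state.

How far along the path does the saddle point lie? In terms of bonding, the two forming bonds have made 29% of their change in bond order on average at the transition state. For the position of the saddle point, the blind forecast that the transition state would be early holds: the transition state is early.

The energies remain, and their convention must be fixed: energies are given in free energy (harmonic, 1 atm) at ωB97M-V/def2-TZVP//B3LYP-D3(BJ)/def2-SVP in the gas phase, unless something else is named, and a barrier is counted from the separated molecules. The cycloaddition comes with a reaction energy of -29.8 kcal/mol in free energy (harmonic, 1 atm) between the separate, relaxed molecules of the two sides at ωB97M-V/def2-TZVP//B3LYP-D3(BJ)/def2-SVP in the gas phase. The climb to the saddle point is a barrier in free energy (harmonic, 1 atm) above the separated molecules at ωB97M-V/def2-TZVP//B3LYP-D3(BJ)/def2-SVP in the gas phase that comes to 25.1 kcal/mol. Concerning that height, the blind forecast of 24.5 kcal/mol for the barrier in free energy (harmonic, 1 atm) above the separated molecules at ωB97M-V/def2-TZVP//B3LYP-D3(BJ)/def2-SVP in the gas phase lies 0.6 kcal/mol under the calculated value and counts as a hit.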